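Question: for the addition of `C[Si](C)(C)[N:6]=[N+:5]=[N-:3]` to `[CH2:8]=[CH2:1]`, how high is the barrier of this one step when the same optimised structures are evaluated at several levels of theory?

Answer. The bonds change within a ring of five atoms at the saddle point: N6, N5 and N3 of the azide, C1 and C8 of ethene. The labelled equation is `C[Si](C)(C)[N:6]=[N+:5]=[N-:3].[CH2:8]=[CH2:1]>>C[Si](C)(C)[N:6]1[N:5]=[N:3][CH2:1][CH2:8]1`. In the azide the silicon atom with its three methyl groups is bonded to N6; N5 carries the formal positive charge and the terminal N3 the formal negative one. Two bonds form. N6-C8 closes at the silylated nitrogen, and N3-C1 is the new bond at the terminal nitrogen. In the drawn structures N6-N5 drops to a single bond, and C8-C1 drops to a single bond as well. The product `C[Si](C)(C)[N:6]1[CH2:8][CH2:1][N:3]=[N:5]1` is a neutral heterocycle that keeps the silyl group on N6.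

The structures alone give no energies. How high does the saddle point lie above the two separated molecules? What does the step release? By how much does the barrier differ once another level is applied to the same structures?

The convention comes before any energy: the level is B3LYP-D3(BJ)/def2-SVP in the gas phase and the energies are given in electronic energy, unless something else is named; a barrier is counted from the separated molecules.

The geometry's own level yields a barrier of 16.6 kcal/mol in electronic energy above the separated molecules at B3LYP-D3(BJ)/def2-SVP in the gas phase. A single point on these structures gives a barrier of 22.0 kcal/mol in electronic energy above the separated molecules at B3LYP/def2-SVP//B3LYP-D3(BJ)/def2-SVP in the gas phase. Next in the list stands a barrier of 16.0 kcal/mol in electronic energy above the separated molecules at PBE0-D3(BJ)/def2-SVP//B3LYP-D3(BJ)/def2-SVP in the gas phase. The same treatment then leads to a barrier of 18.7 kcal/mol in electronic energy above the separated molecules at PBE0-D3(BJ)/def2-TZVP//B3LYP-D3(BJ)/def2-SVP in the gas phase. The remaining evaluation has a barrier of 23.9 kcal/mol in electronic energy above the separated molecules at ωB97X-D/def2-TZVP//B3LYP-D3(BJ)/def2-SVP in the gas phase.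

Now the reaction energies, in the same order of levels. The optimisation itself finds a reaction energy of -21.5 kcal/mol in electronic energy between the separate, relaxed molecules of the two sides at B3LYP-D3(BJ)/def2-SVP in the gas phase. The single points supply a reaction energy of -16.1 kcal/mol in electronic energy between the separate, relaxed molecules of the two sides at B3LYP/def2-SVP//B3LYP-D3(BJ)/def2-SVP in the gas phase and a reaction energy of -29.0 kcal/mol in electronic energy between the separate, relaxed molecules of the two sides at PBE0-D3(BJ)/def2-SVP//B3LYP-D3(BJ)/def2-SVP in the gas phase. They are completed by a reaction energy of -24.6 kcal/mol in electronic energy between the separate, relaxed molecules of the two sides at PBE0-D3(BJ)/def2-TZVP//B3LYP-D3(BJ)/def2-SVP in the gas phase and a reaction energy of -22.0 kcal/mol in electronic energy between the separate, relaxed molecules of the two sides at ωB97X-D/def2-TZVP//B3LYP-D3(BJ)/def2-SVP in the gas phase.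

What remains are the shifts of the barrier against the geometry's own level. In electronic energy in the gas phase, the change from B3LYP-D3(BJ)/def2-SVP to B3LYP/def2-SVP//B3LYP-D3(BJ)/def2-SVP raises the barrier, counted from the separated molecules, by 5.5 kcal/mol. In electronic energy in the gas phase, the change from B3LYP-D3(BJ)/def2-SVP to PBE0-D3(BJ)/def2-SVP//B3LYP-D3(BJ)/def2-SVP moves the barrier, counted from the separated molecules, by 0.6 kcal/mol, which counts as about the same. In electronic energy in the gas phase, the change from B3LYP-D3(BJ)/def2-SVP to PBE0-D3(BJ)/def2-TZVP//B3LYP-D3(BJ)/def2-SVP raises the barrier, counted from the separated molecules, by 2.2 kcal/mol. In electronic energy in the gas phase, the change from B3LYP-D3(BJ)/def2-SVP to ωB97X-D/def2-TZVP//B3LYP-D3(BJ)/def2-SVP raises the barrier, counted from the separated molecules, by 7.3 kcal/mol.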